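Notes to self on the two ways this pair can join. Start with the drawing. The azomethine ylide `C/[N+:4]([CH2-:9])=[CH:5]/c1ccc(F)cc1` has a methyl group on N4, and N4 is flanked by two carbons. C5 bears one hydrogen and the fluorophenyl group, while C9 is a bare methylene end. As drawn, the formal positive charge sits on N4, the formal negative charge sits on C9, and C5-N4 is a double bond. The partner `OC[C:7]#[CH:6]` is a terminal alkyne: C7 bears the hydroxymethyl group and C6 bears a single hydrogen.

Each carbon end of the ylide has to find one alkyne carbon, and there are two ways to pair them. The path named substituted carbon at substituted carbon is drawn as `C/[N+:4]([CH2-:9])=[CH:5]/c1ccc(F)cc1.OC[C:7]#[CH:6]>>C[N:4]1[CH2:9][CH:6]=[C:7](CO)[C@H:5]1c1ccc(F)cc1`. Here C5-C7 forms and C9-C6 forms. The path named substituted carbon at unsubstituted carbon is drawn as `C/[N+:4]([CH2-:9])=[CH:5]/c1ccc(F)cc1.OC[C:7]#[CH:6]>>C[N:4]1[CH2:9][C:7](CO)=[CH:6][C@H:5]1c1ccc(F)cc1`. Here C5-C6 forms and C9-C7 forms. Two bonds form on each path, and C5-N4 drops to a single bond on each. Both products are five-membered rings holding N4, C5, C9, C6 and C7, with a double bond between the two alkyne carbons. They differ in where the hydroxymethyl group ends up: on C7 beside C5 in one product, on C7 beside C9 in the other.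

From these structures the forecaster reasoned that neither the aryl group nor the hydroxymethyl group would direct the addition strongly. It expected the aryl and hydroxymethyl groups to get in each other's way where C5 meets C7. It reasoned that pairing C5 with C6 would put the two groups on opposite sides of the new ring. The forecaster expected that the substituted carbon at unsubstituted carbon path would have the lower barrier.

What follows is electronic energy at ωB97M-V/def2-TZVP on geometries from B3LYP-D3(BJ)/def2-SVP in the gas phase, with each barrier counted from the separated molecules, wherever nothing else is named. The blind forecast that the substituted carbon at unsubstituted carbon path would have the lower barrier does not hold: the barrier in electronic energy above the separated molecules at ωB97M-V/def2-TZVP//B3LYP-D3(BJ)/def2-SVP in the gas phase on the substituted carbon at substituted carbon path, 0.3 kcal/mol, and that on the substituted carbon at unsubstituted carbon path, 0.0 kcal/mol, are about the same.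

Now the gap by itself: the barrier in electronic energy above the separated molecules at ωB97M-V/def2-TZVP//B3LYP-D3(BJ)/def2-SVP in the gas phase of the substituted carbon at unsubstituted carbon path and that of the substituted carbon at substituted carbon path lie 0.3 kcal/mol apart, which counts as about the same. The substituted carbon at unsubstituted carbon path and the substituted carbon at substituted carbon path lie too close to name a winner.

On to the saddle points themselves. On each path the reacting atoms form a ring of five atoms at the transition state: N4, C5, C9, C6 and C7. By bond order is meant the Wiberg bond order in the IAO basis, by charge the IAO charge, at B3LYP-D3(BJ)/def2-SVP. The transition state is early in both paths. The two paths are about the same in the mean share of their change in bond order that the two forming bonds have made and the charge on C5, all at the transition state.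

The place to look next is the balance between the two new bonds on each path. The synchronicity at the transition state of the substituted carbon at substituted carbon path, 0.82, is smaller than that at the transition state of the substituted carbon at unsubstituted carbon path, 0.97. C9-C7 and C5-C6 are about equally far along at the transition state of the substituted carbon at unsubstituted carbon path.

That leaves the charges on the three other reacting carbons, C9, C6 and C7. Going through them in that order, the calculation places -0.26 e on C9 at the transition state of the substituted carbon at substituted carbon path, -0.26 e on C6 and -0.09 e on C7. On the other path, the substituted carbon at unsubstituted carbon path, the same three carbons carry -0.28 e on C9 at the transition state of the substituted carbon at unsubstituted carbon path, -0.26 e on C6 and -0.09 e on C7. Worth reading C6 against C7 in both lists when I come back to this.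

Then the far end of each path, the two ring products. Comparing them, the reaction energy in electronic energy between the separate, relaxed molecules of the two sides at ωB97M-V/def2-TZVP//B3LYP-D3(BJ)/def2-SVP in the gas phase on the substituted carbon at substituted carbon path, -88.6 kcal/mol, is lower than that on the substituted carbon at unsubstituted carbon path, -87.4 kcal/mol.

One last look at the same two barriers, this time from the method used for the geometries: the barrier in electronic energy above the separated molecules at B3LYP-D3(BJ)/def2-SVP in the gas phase on the substituted carbon at substituted carbon path, -2.0 kcal/mol, and that on the substituted carbon at unsubstituted carbon path, -1.6 kcal/mol, are about the same.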